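What happens to the atoms in this step, and what number should I attach to it?

Start from the drawing, `Br[C:6]#[N+:3][O-:1].COC(=O)[C:8]#[C:5]c1ccccc1>>COC(=O)[c:8]1[o:1][n:3][c:6](Br)[c:5]1-c1ccccc1`, and from what sits at the reacting atoms: a bromine atom on C6, a methyl ester group on C8 and a phenyl ring on C5.

The step drawn here, read from left to right, is a 1,3-dipolar cycloaddition of a nitrile oxide to an alkyne.

Take the two sides in turn. The nitrile oxide is `[O-:1][N+:3]#[C:6]Br`, a chain of three atoms in which C6 is triply bonded to N3 and N3 is singly bonded to O1. N3 carries a formal positive charge and O1 a formal negative charge. The alkyne is `COC(=O)[C:8]#[C:5]c1ccccc1`: its triple bond joins C5 to C8, and neither carbon bears a hydrogen. On the right stands one molecule, `COC(=O)[c:8]1[o:1][n:3][c:6](Br)[c:5]1-c1ccccc1`, an isoxazole, whose ring of five atoms runs from O1 to N3, C6, C5 and C8 and closes back on O1. The atoms on the two sides are the same, and no second product appears.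

Now look at the bonds. Two bonds form: C6-C5 joins the carbon bearing bromine to the carbon bearing the phenyl ring, and O1-C8 joins the oxygen of the nitrile oxide to the carbon bearing the ester group. No link between two atoms breaks. With the ring written in alternating bonds, C6-N3 drops to a double bond and C5-C8 drops to a double bond. On the product side, no atom carries a formal charge.

The energies are electronic, in the gas phase; both levels are run on one set of geometries, from B3LYP-D3(BJ)/def2-SVP; a reaction energy is the difference between the separate, relaxed molecules of the two sides.

This step's reaction energy reads -85.1 kcal/mol at B3LYP-D3(BJ)/def2-SVP and -79.4 kcal/mol at B3LYP-D3(BJ)/def2-TZVP; the shift is +5.7 kcal/mol.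

Among the 231 steps counted for this class, the median shift is +6.5 kcal/mol and eight of ten fall between +5.4 kcal/mol and +7.7 kcal/mol; this step is among those counted and lies inside that span.

As to a further step of the class, the class's rule gives that step's reaction energy at B3LYP-D3(BJ)/def2-TZVP as the one at B3LYP-D3(BJ)/def2-SVP plus 6.5 kcal/mol, give or take 1.2 kcal/mol, that span's farthest reach from its median; it is the shift's spread that the margin measures: how near either level comes to the true value is another matter.

This step by the rule: -85.1 kcal/mol plus 6.5 kcal/mol comes to -78.6 kcal/mol; the value computed at B3LYP-D3(BJ)/def2-TZVP is -79.4 kcal/mol; the two values lie 0.8 kcal/mol apart, inside the margin.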